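Every bond stays the same on both sides of this step, and the sugar and the chlorinated purine stay as drawn. Here is the molecule: `c12nc(nc(c1ncn2[C@@H]1O[C@@H]([C@H]([C@H]1O)O)CO)[NH:6][N:2]1[C@H:3]([CH2:8][CH2:5][CH2:4][C@H:7]1[CH3:1])[CH3:9])Cl`

I read the moving part as the ring of N2, C3, C8, C5, C4 and C7. No bond forms or breaks: this is a piperidine ring moving out of its chair. I see a methyl on C7, a methyl on C3, and N6 on N2, with N6 carrying the purine. A neural network potential named OrbMol v2 yielded both energies and geometries. The chair is the one in which C1 on C7 is equatorial, C9 on C3 is equatorial and N6 on N2 is axial. The ring sets out as a chair and finishes as a twist-boat. Whether this chair is the lower of the two was not computed.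

The forecaster took this for a plain saturated ring and began from the parent's barrier and twist-boat energy, with torsional strain at a crest like a half-chair as the main cost. In the starting chair, the forecaster saw methyls C1 and C9 at ease and N6 in mild contact with the axial hydrogens on C4 and C8, and judged that N2, with shorter bonds and one substituent fewer than a carbon, would ease the crest a little. On twisting, N6 would move away from those hydrogens, but one methyl would drift to a more crowded position and press on the nitrogen substituent, and the forecaster let these effects largely cancel. The purine-bearing amino group could swing about the N6-N2 bond to avoid clashes, while the sugar and the chlorinated heterocycle were treated as remote spectators. The forecaster therefore settled on a barrier near the parent's and an end slightly less strained than the usual twist-boat.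

How much does the ring pay to leave the chair? Energies are gas-phase electronic energy, counted from the first minimum, except where stated. It pays a 9.7 kcal/mol barrier in electronic energy. The barrier belongs to one initial conformer. I add a barrier of 9.9 kcal/mol in free energy at 298 K, Grimme's treatment of low modes. For the barrier in electronic energy the guess stood at 10.5 kcal/mol, 0.8 kcal/mol too high.

What does the ring look like along the way? The total pucker of the ring goes from 0.56 Å in the chair to 0.55 Å in the transition state and to 0.75 Å in the twist-boat. The total of the bond angles around N2 reads 334° at the transition state, against about 335° in the chair and about 340° in the twist-boat. I follow the whole ring first, then N2, the atom that holds N6.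

Where does the twist-boat sit against the chair? The end lies 6.9 kcal/mol above the start in electronic energy. The guess for end minus start in electronic energy, 5.2 kcal/mol, was 1.7 kcal/mol too low. In free energy at 298 K, the end minus the start is 7.1 kcal/mol. I note a barrier of 2.8 kcal/mol in electronic energy for the way back. The potential was fitted to ωB97M-V in def2-TZVPD. I hold the sugar and the purine as passengers through the whole step. This is the first leg of a ring inversion; the way on to the other chair was not computed.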